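`N#C[C:2]1=[CH:7]C[CH:3]=[CH:4]1.N#C[C:1]#[CH:9]`

A cyano group sits on C2 of the five-membered ring in `N#C[C:2]1=[CH:7]C[CH:3]=[CH:4]1`, and a second cyano group sits on C1 of `N#C[C:1]#[CH:9]`. The reaction as drawn is `N#C[C:2]1=[CH:7]C[CH:3]=[CH:4]1.N#C[C:1]#[CH:9]>>N#C[C:2]1=[CH:4][C@@H:3]2C[C@H:7]1[CH:9]=[C:1]2C#N`. The step drawn here, read from left to right, is a Diels-Alder reaction with an alkyne as the dienophile.

Which atoms of the ring react? The ring carries two double bonds, C7-C2 and C4-C3, and the single bond C2-C4 joins them. These four carbons are the diene, with C7 and C3 at its ends. C7, C3 and C4 each bear one hydrogen. The fifth ring atom is a methylene carbon, bonded to both C7 and C3, and it is not one of the reacting atoms. The cyano group on C2 therefore stands on an inner carbon of the diene, directly next to the end C7.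

What does the dienophile bring? C1 and C9 are joined by a triple bond. C1 bears the cyano group and C9 bears a hydrogen, so its two ends differ as drawn.

Which end meets which? Two bonds form: C7-C9 forms and C3-C1 forms. The hydrogen-bearing C9 thus joins C7, and the cyano-bearing C1 joins C3.

What becomes of the other bonds? C7-C2 drops to a single bond, C4-C3 drops to a single bond, and C2-C4 rises to a double bond. C9-C1, a triple bond in the reactant, is drawn as a double bond in the product. At the saddle point the reacting atoms C1, C2, C3, C4, C7 and C9 form a ring of six atoms.

What is new in the product? It is bicyclic: the methylene carbon spans C3 and C7, now the two bridgehead carbons and both drawn as stereocentres. Each of its two carbon-carbon double bonds carries one cyano group, on C2 and on C1.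

The geometries come from B3LYP-D3(BJ)/def2-SVP; the barriers, electronic energies in the gas phase, count from the separated molecules. +6.7 kcal/mol: by so much this step's barrier moves from B3LYP-D3(BJ)/def2-SVP, 10.8 kcal/mol, to ωB97M-V/def2-TZVP, 17.5 kcal/mol. Of its class 78 steps are computed alike: for them that move has a median of +5.5 kcal/mol, and eight of ten lie between +3.9 kcal/mol and +7.8 kcal/mol: this step lies inside that span. In eight of ten or more of these steps the class's median, added to the barrier at B3LYP-D3(BJ)/def2-SVP, gave the barrier at ωB97M-V/def2-TZVP to within 2.3 kcal/mol: on a next step of the class computed alike allow for that much. On this step itself 10.8 kcal/mol with the median added gives 16.3 kcal/mol, 1.2 kcal/mol from the 17.5 kcal/mol at ωB97M-V/def2-TZVP: within that allowance.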